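In the diazo compound `C[C:6](c1ccccc1)=[N+:1]=[N-:2]`, carbon C6 carries a methyl group and a phenyl group and is doubly bonded to N1, which is doubly bonded to the terminal nitrogen N2; N1 bears a formal positive charge and N2 a formal negative charge. The partner `C1[CH:7]=[CH:5]1` is cyclopropene, a three-membered ring in which C5 and C7 are joined by a double bond, each carrying one hydrogen, and the third ring atom is a methylene carbon. The step as drawn is `C[C:6](c1ccccc1)=[N+:1]=[N-:2].C1[CH:7]=[CH:5]1>>C[C@@:6]1(c2ccccc2)[N:1]=[N:2][C@@H:5]2C[C@H:7]12`. The step drawn here, read from left to right, is a 1,3-dipolar cycloaddition of a diazo compound to an alkene. The product `C[C@@:6]1(c2ccccc2)[N:1]=[N:2][C@@H:5]2C[C@H:7]12` is a neutral bicyclic compound with no formal charges. On this side, C6-C7 forms between the diazo carbon and one alkene carbon, and N2-C5 forms between the terminal nitrogen and the other alkene carbon. C6-N1 drops to a single bond, and C7-C5 drops to a single bond. The new ring has five atoms, C6, N1, N2, C5 and C7, and it shares C5 and C7 with the three-membered ring. C6 now bears the methyl group, the phenyl group, N1 and C7. C5 and C7 each bear one hydrogen and the methylene carbon. The drawing specifies a configuration at C6, C5 and C7. By reaction energy is meant the difference between the separate, relaxed molecules of the two sides; the comparison is of electronic energies in the gas phase; only the level of the energy changes: the geometries are those of B3LYP-D3(BJ)/def2-SVP. The reaction energy of this step is -56.4 kcal/mol at B3LYP-D3(BJ)/def2-SVP, -52.5 kcal/mol at B3LYP-D3(BJ)/def2-TZVP; the shift is +3.9 kcal/mol. Among the 719 steps counted for this class, the shift has its median at +4.7 kcal/mol; +3.8 kcal/mol to +6.3 kcal/mol holds eight of ten; this step, one of those counted, lies inside that span. For a further step in this class, add 4.7 kcal/mol to the value at B3LYP-D3(BJ)/def2-SVP, and the result estimates its reaction energy at B3LYP-D3(BJ)/def2-TZVP, give or take 1.6 kcal/mol, as far as that span reaches from the median; that margin is on the change of level alone. On this step: -56.4 kcal/mol plus 4.7 kcal/mol gives -51.7 kcal/mol, where B3LYP-D3(BJ)/def2-TZVP gives -52.5 kcal/mol; the difference, 0.8 kcal/mol, is inside the margin. This step's reaction energy is better taken from ωB97M-V/def2-TZVP, which on the same geometries gives -64.0 kcal/mol.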